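`CO/[CH:8]=[CH:4]/[CH:3]=[O:1].c1ccc(S[CH:6]=[CH2:9])cc1`

Let us start with what sits on the atoms that react. In one molecule the methoxy group stands on C8, C8 is double-bonded to C4, C4 is joined to the aldehyde carbon C3, and C3 carries the oxygen O1. In the other molecule the phenylthio group stands on C6, and C9 is the methylene end.

Here is the step as drawn: `CO/[CH:8]=[CH:4]/[CH:3]=[O:1].c1ccc(S[CH:6]=[CH2:9])cc1>>CO[C@@H:8]1[CH:4]=[CH:3][O:1][C@H:6](Sc2ccccc2)[CH2:9]1`

The step drawn here, read from left to right, is a hetero-Diels-Alder reaction of a heterodiene with an alkene.

Two bonds form, C8-C9 and O1-C6. In the drawing C4-C3 rises to a double bond. C8-C4, C3-O1 and C9-C6 each drop to a single bond.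

The saddle point and the minima on both sides were optimised at B3LYP-D3(BJ)/def2-SVP, and each other level here is a single point on those structures. At that saddle point the reacting atoms form a ring of six atoms, and its shape is endo, with phenylthio as the reference group.

How high is the barrier at each level? What does each other level do to the barrier of the geometry's own level? And how far does the reaction energy differ from level to level?

What follows is electronic energy at B3LYP-D3(BJ)/def2-SVP in the gas phase, with each barrier counted from the separated molecules, wherever nothing else is named.

We take the shifts first, one level at a time. Set against B3LYP-D3(BJ)/def2-SVP, M06-2X/6-311+G(d,p)//B3LYP-D3(BJ)/def2-SVP raises the barrier, counted from the separated molecules, by 5.8 kcal/mol; both barriers are in electronic energy in the gas phase. Next, set against B3LYP-D3(BJ)/def2-SVP, PBE0-D3(BJ)/def2-TZVP//B3LYP-D3(BJ)/def2-SVP raises the barrier, counted from the separated molecules, by 1.9 kcal/mol; both barriers are in electronic energy in the gas phase. A third level: set against B3LYP-D3(BJ)/def2-SVP, ωB97M-V/def2-TZVP//B3LYP-D3(BJ)/def2-SVP raises the barrier, counted from the separated molecules, by 7.2 kcal/mol; both barriers are in electronic energy in the gas phase. And for the fourth, set against B3LYP-D3(BJ)/def2-SVP, ωB97X-D/6-311+G(d,p)//B3LYP-D3(BJ)/def2-SVP raises the barrier, counted from the separated molecules, by 7.3 kcal/mol; both barriers are in electronic energy in the gas phase.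

Now for the barriers themselves, in the same order. Keeping the structures of the saddle point and of the minima on both sides as B3LYP-D3(BJ)/def2-SVP gave them, the barrier in electronic energy above the separated molecules in the gas phase is 15.4 kcal/mol at B3LYP-D3(BJ)/def2-SVP, 21.2 kcal/mol at M06-2X/6-311+G(d,p), 17.3 kcal/mol at PBE0-D3(BJ)/def2-TZVP, 22.6 kcal/mol at ωB97M-V/def2-TZVP and 22.7 kcal/mol at ωB97X-D/6-311+G(d,p).

What about the far end of the path, the product against the separated molecules? At the geometry's own level the step comes out with a reaction energy of -24.1 kcal/mol between the separate, relaxed molecules of the two sides, in electronic energy at B3LYP-D3(BJ)/def2-SVP in the gas phase. The first single point brings a reaction energy of -25.3 kcal/mol between the separate, relaxed molecules of the two sides, in electronic energy at M06-2X/6-311+G(d,p)//B3LYP-D3(BJ)/def2-SVP in the gas phase. For the next one we write down a reaction energy of -24.7 kcal/mol between the separate, relaxed molecules of the two sides, in electronic energy at PBE0-D3(BJ)/def2-TZVP//B3LYP-D3(BJ)/def2-SVP in the gas phase. The third has a reaction energy of -23.8 kcal/mol between the separate, relaxed molecules of the two sides, in electronic energy at ωB97M-V/def2-TZVP//B3LYP-D3(BJ)/def2-SVP in the gas phase. And the fourth gives a reaction energy of -22.0 kcal/mol between the separate, relaxed molecules of the two sides, in electronic energy at ωB97X-D/6-311+G(d,p)//B3LYP-D3(BJ)/def2-SVP in the gas phase.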